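Two bonds have to break in `Fc1ccccc1[C@H:9]1[CH:3]=[CH:8][CH2:7][N:6]=[N:4]1>>Fc1ccccc1/[CH:9]=[CH:3]/[CH:8]=[CH2:7].[N:6]#[N:4]`, namely C9-N4 and C7-N6. Both belong to the six-membered ring of the reactant, whose atoms run C9, C3, C8, C7, N6, N4, and C9 also carries the fluorinated aryl ring. Once these two bonds are gone, the ring has opened into two fragments. One fragment holds only N6 and N4, and N6-N4 rises to a triple bond. The other is the four-carbon chain C9, C3, C8, C7, still bearing the aryl ring on C9. In that chain C9-C3 rises to a double bond, C8-C7 rises to a double bond, and C3-C8 drops to a single bond. The step drawn here, read from left to right, is a retro-Diels-Alder loss of dinitrogen from a 3,6-dihydropyridazine to a diene.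

The saddle point of this step and the minima on both sides were optimised at B3LYP-D3(BJ)/def2-SVP. Every other level named below is a single point on those geometries. How high does the saddle point lie above the ring, how far does that height differ from level to level, and what energy does each level assign to the two sides of the step?

For what comes next, unless something else is named, an energy here is an electronic energy at B3LYP-D3(BJ)/def2-SVP in the gas phase, and a barrier is counted from the reactant at its lowest located minimum. The geometry's own level gives a barrier of 6.0 kcal/mol in electronic energy above the reactant at its lowest located minimum at B3LYP-D3(BJ)/def2-SVP in the gas phase. The next single point gives a barrier of 5.8 kcal/mol in electronic energy above the reactant at its lowest located minimum at B3LYP/def2-SVP//B3LYP-D3(BJ)/def2-SVP in the gas phase. A change of basis set brings a barrier of 4.3 kcal/mol in electronic energy above the reactant at its lowest located minimum at B3LYP-D3(BJ)/def2-TZVP//B3LYP-D3(BJ)/def2-SVP in the gas phase. Of the two remaining levels, one has a barrier of 10.3 kcal/mol in electronic energy above the reactant at its lowest located minimum at ωB97M-V/def2-TZVP//B3LYP-D3(BJ)/def2-SVP in the gas phase. The other has a barrier of 10.1 kcal/mol in electronic energy above the reactant at its lowest located minimum at ωB97X-D/def2-TZVP//B3LYP-D3(BJ)/def2-SVP in the gas phase.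

Now the two sides of the step, the open chain with dinitrogen set against the ring. Taken in the same order, the levels begin with a reaction energy of -37.4 kcal/mol in electronic energy between the separate, relaxed molecules of the two sides at B3LYP-D3(BJ)/def2-SVP in the gas phase. Next comes a reaction energy of -42.6 kcal/mol in electronic energy between the separate, relaxed molecules of the two sides at B3LYP/def2-SVP//B3LYP-D3(BJ)/def2-SVP in the gas phase. The change of basis set brings a reaction energy of -43.3 kcal/mol in electronic energy between the separate, relaxed molecules of the two sides at B3LYP-D3(BJ)/def2-TZVP//B3LYP-D3(BJ)/def2-SVP in the gas phase. The calculation then has a reaction energy of -39.5 kcal/mol in electronic energy between the separate, relaxed molecules of the two sides at ωB97M-V/def2-TZVP//B3LYP-D3(BJ)/def2-SVP in the gas phase. The list closes with a reaction energy of -39.3 kcal/mol in electronic energy between the separate, relaxed molecules of the two sides at ωB97X-D/def2-TZVP//B3LYP-D3(BJ)/def2-SVP in the gas phase.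

Each barrier can now be placed beside the one at the level of the geometry, again in the same order. Set against B3LYP-D3(BJ)/def2-SVP, B3LYP/def2-SVP//B3LYP-D3(BJ)/def2-SVP moves the barrier, counted from the reactant at its lowest located minimum, by 0.2 kcal/mol, which counts as about the same, both in electronic energy in the gas phase. For the change of basis set, set against B3LYP-D3(BJ)/def2-SVP, B3LYP-D3(BJ)/def2-TZVP//B3LYP-D3(BJ)/def2-SVP lowers the barrier, counted from the reactant at its lowest located minimum, by 1.7 kcal/mol, both in electronic energy in the gas phase. Turning to the two remaining levels, set against B3LYP-D3(BJ)/def2-SVP, ωB97M-V/def2-TZVP//B3LYP-D3(BJ)/def2-SVP raises the barrier, counted from the reactant at its lowest located minimum, by 4.3 kcal/mol, both in electronic energy in the gas phase. For the final level of the series, set against B3LYP-D3(BJ)/def2-SVP, ωB97X-D/def2-TZVP//B3LYP-D3(BJ)/def2-SVP raises the barrier, counted from the reactant at its lowest located minimum, by 4.1 kcal/mol, both in electronic energy in the gas phase.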